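Let us start with what is drawn on the board. The reactant `N#C[C@@H]1[CH2:1][C@@H:3]1O` is a ring of three carbons. C3 carries the hydroxyl group and the hydrogen H3. Its neighbour C1 is a methylene carbon, and one of its hydrogens is H1. The third ring carbon carries the cyano group and takes no part in the bond changes. With labels the reaction is `N#C[C@@H]1[CH2:1][C@@H:3]1O>>[H][H].N#C[C@@H]1[CH:1]=[C:3]1O`.

Three bonds change as drawn. C3-H3 breaks, C1-H1 breaks, and H3-H1 forms, so a hydrogen molecule leaves. What stays is `N#C[C@@H]1[CH:1]=[C:3]1O`, in which C3-C1 rises to a double bond inside the small ring. The four reacting atoms C1, C3, H3 and H1 make a ring of four atoms at the transition state.

What would one expect from the structures alone? The forecaster reasoned that two strong bonds from carbon to hydrogen would be largely given up ahead of any return from the new bonds, so the barrier should be very costly. It reasoned that a double bond in a three-membered ring would make the product poor in energy, and that this should push the transition state toward the product side. The forecaster thought that the hydroxyl group would support developing positive or radical character on C3, so that C3-H3 should lengthen ahead of C1-H1. It also expected a single transition state, with the bond changes uneven in timing yet running in one passage.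

Now we walk the path, and we need two conventions. On the energies: what follows is electronic energy at B3LYP-D3(BJ)/def2-SVP in the gas phase wherever nothing else is named, with each barrier counted from the minimum at the reactant end of the path. On the bonds: by bond order is meant the Wiberg bond order in the IAO basis, by charge the IAO charge.

We look at the two hydrogens near the start of the stretch and ask how close they stand. There, 7% into the stretch of the path in which the bonds change, the electronic energy at B3LYP-D3(BJ)/def2-SVP in the gas phase stands at 66.5 kcal/mol above the minimum at the reactant end of the path; H3-H1 is 1.51 Å long (bond order 0.00), C3-H3 is 1.22 Å long (0.87), C1-H1 is 1.18 Å long (0.79).

Where is the top, and how high? The calculation gives a 121.8 kcal/mol barrier in electronic energy above the minimum at the reactant end of the path at B3LYP-D3(BJ)/def2-SVP in the gas phase. On the same geometry it gives a 126.4 kcal/mol barrier in electronic energy above the minimum at the reactant end of the path at ωB97M-V/def2-TZVP//B3LYP-D3(BJ)/def2-SVP in the gas phase. On the height: the blind forecast of 105.0 kcal/mol for the barrier in electronic energy above the minimum at the reactant end of the path at B3LYP-D3(BJ)/def2-SVP in the gas phase came out 16.8 kcal/mol too low.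

Next we ask where on the path this top lies. In the calculation, the transition state comes at 48% of the stretch of the path in which the bonds change. On the position: the blind forecast that the transition state would be late does not hold: judged by how far the bond changes have come, the transition state is central.

What do the three bonds look like at that top? There, at the transition state, H3-H1 is less advanced than C3-H3, and at the transition state, H3-H1 is less advanced than C1-H1.

What of the two bonds from carbon to hydrogen against each other? On the sequence: the blind forecast that C3-H3 would change before C1-H1 along the path gets no firm call: the numbers point both ways, since near the start of the stretch the lengths put C3-H3 slightly ahead while the bond orders put C1-H1 ahead.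

Then there is the question of how many passages the path has. On the shape: the forecast that the path would run in one stage holds: the path runs in one stage.

Finally we go to the product end and look at the departing hydrogen molecule and its distance from the two carbons. Here, 93% into the stretch of the path in which the bonds change, the electronic energy at B3LYP-D3(BJ)/def2-SVP in the gas phase stands at 87.6 kcal/mol above the minimum at the reactant end of the path; H3-H1 is 0.77 Å long (bond order 0.83), C3-H3 is 1.96 Å long (0.01), C1-H1 is 2.09 Å long (0.00).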